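`O[C:7](O)=[CH2:9].N#C[CH2:3][CH3:8]`

Two hydroxyl groups sit on C7 of the diol `[CH2:9]=[C:7](O)O`, and the neighbouring C9 is a methylene end that carries two hydrogens and no other group. In propanenitrile, `[CH3:8][CH2:3]C#N`, a cyano group sits on C3, which also carries H3 and another hydrogen, and the neighbouring C8 is a methyl carbon that carries H8. The step as drawn is `O[C:7](O)=[CH2:9].N#C[CH2:3][CH3:8]>>N#C[CH:3]=[CH2:8].O[CH:7](O)[CH3:9]`. Its class: steps of two public data sets, computed anew, in which bonds between the same elements form, break and change their order in the same pattern. The nitrile hands two hydrogens to the alkene, one from each of its adjacent carbons C3 and C8, and each carbon of the alkene double bond receives one of them. H3 passes from the carbon with the cyano group to the carbon with the two hydroxyl groups: H3-C3 breaks and C7-H3 forms. H8 passes from the methyl carbon to the methylene end: H8-C8 breaks and C9-H8 forms. Between the two carbons that give up hydrogen, C3-C8 rises to a double bond. Between the two carbons that receive hydrogen, C7-C9 drops to a single bond. At the saddle point the reacting atoms form a ring of six atoms, which runs C3, H3, C7, C9, H8, C8 and back to C3. The cyano group and the two hydroxyl groups stay on their carbons, and none of their bonds is among those that change. The products are propenenitrile, `[CH2:8]=[CH:3]C#N`, with its new double bond between C3 and C8, and the saturated diol `[CH3:9][CH:7](O)O`, in which C7 now bears the former H3 and a methyl group beside its two hydroxyl groups. Electronic energies in the gas phase, barriers from the separated molecules; both levels on geometries from B3LYP-D3(BJ)/def2-SVP. From B3LYP/def2-SVP to B3LYP-D3(BJ)/def2-SVP this step's barrier goes from 55.1 kcal/mol to 49.9 kcal/mol: by -5.2 kcal/mol. Among the 71 steps of its class computed alike the median move is -5.7 kcal/mol; between -6.9 kcal/mol and -4.7 kcal/mol lie eight of ten: this step lies inside that span. A next step of this class computed alike: its barrier at B3LYP/def2-SVP plus the class's median, give or take 1.2 kcal/mol, is what to expect at B3LYP-D3(BJ)/def2-SVP: it held in eight of ten or more of these steps. This step's own sum, 49.4 kcal/mol, misses its barrier at B3LYP-D3(BJ)/def2-SVP by 0.5 kcal/mol: within the allowance; without the median added the miss is 5.2 kcal/mol; this step is one of the 71 steps counted.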